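`N[CH2:5]N.N[CH:9]=[O:7]`

Two amino groups sit on C5 and one amino group sits on C9 in the reaction `N[CH2:5]N.N[CH:9]=[O:7]>>N[C@@H:9]([OH:7])[CH:5](N)N`. The steps of one class all share one pattern of changing bonds between the same elements; in this step a carbon-carbon bond forms, a hydrogen-oxygen bond forms, a carbon-hydrogen bond breaks and a carbon-oxygen double bond becomes a single bond; the members are steps that start from two molecules, taken from a public data set and computed anew. Membership goes by the changing bonds and by which of them share an atom, not by what else the molecules bear; the largest member has 10 non-hydrogen atoms.

What are the two molecules? One is methanediamine: a single carbon, C5, carrying two amino groups and two hydrogens, and H5 is the hydrogen that reacts. The other is formamide: its carbon, C9, carries an amino group and one hydrogen and is joined to O7 by a double bond. The reacting atoms of this molecule are the two atoms of its carbonyl group.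

Which bonds change, and between which atoms? C5-H5 breaks. C5-C9 forms and joins the two carbons. H5-O7 forms at the oxygen of the carbonyl group. C9-O7 drops to a single bond.

Which atoms belong to the ring at the saddle point? The reacting atoms C5, H5, O7 and C9 form a ring of four atoms there.

What is new in the product? O7 is now the oxygen of a hydroxyl group and bears the former H5. C9 bears that hydroxyl group, its amino group, one hydrogen and C5: four different groups, which make it a stereocentre, drawn in one configuration. C5 bears C9, two amino groups and one hydrogen.

The two barriers told here count from the separated molecules; in this class two molecules meet at the saddle point; all at B3LYP-D3(BJ)/def2-SVP, geometries and harmonic frequencies too, as ideal gases at 298.15 K and 1 atm each. A Gibbs free energy of activation adds to the electronic barrier the changes in zero-point energy, thermal enthalpy and, times minus the temperature, entropy. This step's barrier: 74.7 kcal/mol in electronic energy, 83.4 kcal/mol in free energy; the correction is +8.7 kcal/mol. At the saddle point the two partners travel and tumble as one body; the free motion that is lost shows in the entropy term, +11.3 kcal/mol by itself. 86 steps of the class are counted: their median correction is +9.3 kcal/mol, and four of five run from +7.4 kcal/mol to +10.7 kcal/mol; this step's correction lies inside that range. A margin of 1.9 kcal/mol around the electronic barrier plus 9.3 kcal/mol took in at least four in five of these steps: keep it for a further step. On this step the rule predicts 84.0 kcal/mol, the calculation finds 83.4 kcal/mol, 0.6 kcal/mol away, inside the margin.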